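`COC(=O)[N-:1][N+:7](C)=[CH2:6].Br[C:8]#[CH:5]>>COC(=O)[N:1]1[N:7](C)[CH2:6][CH:5]=[C:8]1Br`

`CCC(=O)[N-:1][N+:7](C)=[CH2:6].Br[C:8]#[CH:5]>>CCC(=O)[N:1]1[N:7](C)[CH2:6][CH:5]=[C:8]1Br`

Read from left to right, both reactions drawn here are of one class: each is a 1,3-dipolar cycloaddition of an azomethine imine to an alkyne.

The methoxy member and the ethyl member share one alkyne, bromoacetylene: C8 carries the bromine, C5 carries the hydrogen, and a triple bond joins the two. They also share the three-atom core of the other molecule. C6 is a methylene end, double-bonded to N7; N7 carries a methyl group and the positive charge; N1, bonded to N7, carries the negative charge and an acyl group. In each member, the new bonds are C6-C5 and N1-C8, and these tie the alkyne across the two ends of the core. No bond breaks outright. C6-N7 drops to a single bond, and the triple bond C5-C8 becomes a double bond. The one change sits on the carbonyl carbon bonded to N1: the methoxy member has a methoxy group there, the ethyl member an ethyl group. That carbonyl carbon is next to a reacting atom. The changed group stands one atom further off and takes part in no bond change. Each product is a neutral five-membered ring of N1, N7, C6, C5 and C8, with the two nitrogens bonded to each other, the methyl group on N7, and the bromine on C8 of the ring double bond. The acyl group stays on N1.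

A gap is called only where it is larger than 1.0 kcal/mol; the level and the medium stay the same throughout: B3LYP-D3(BJ)/def2-SVP, in the gas phase; the two barriers have the same kind of zero: the separated molecules; each structure is optimised at B3LYP-D3(BJ)/def2-SVP, and the harmonic frequencies are computed on it at the same level; the free energies are for 298.15 K, each molecule taken as an ideal gas at 1 atm; two freely moving molecules have become one body at the saddle point, which trades translation and rotation for vibration, and the free energy counts this trade where the electronic energy does not.

In electronic energy the barrier is 5.1 kcal/mol for the methoxy member and 6.5 kcal/mol for the ethyl member; the methoxy member's is the lower by 1.4 kcal/mol.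

In free energy one finds a barrier of 16.8 kcal/mol for the methoxy member and of 19.3 kcal/mol for the ethyl member; the methoxy member's is the lower by 2.5 kcal/mol.

The barriers move by +11.7 kcal/mol for the methoxy member and by +12.8 kcal/mol for the ethyl member between electronic energy and free energy; the gap between the two, counted as the ethyl member's barrier less the methoxy member's, changes from +1.4 kcal/mol to +2.5 kcal/mol, by 1.1 kcal/mol.

Over 99 counted pairs, made of 121 reactions of this class, the same change of the kind of energy moves a barrier by 13.4 kcal/mol in the median and a pair's gap by 0.6 kcal/mol, sizes without sign; eight of ten gaps move by 1.1 kcal/mol or less; 71 of the pairs have a gap that is called in electronic energy: in free energy the order is kept in 62 of these, turned round in none and too close to call in 9; the count takes in this pair too.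

When a further pair of the class is taken up, carry the gap over from electronic energy to free energy unchanged and allow 1.1 kcal/mol, which covers eight cases of ten; a single barrier is another matter: its median move, 13.4 kcal/mol, is at least twice the gap's, 0.6 kcal/mol; these numbers are on the change of the kind of energy alone, not on how true the harmonic treatment is.

This pair's own move of the gap, 1.1 kcal/mol, lies within the 1.1 kcal/mol that covers eight cases of ten; the pair's order holds: the methoxy member has the lower barrier in electronic energy and in free energy.

How often such an estimate holds was counted on some computed cases of the class; for further cases it may hold less often.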